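`O=C1CC[N+:2](=[CH2:6])[N-:7]1.FC(F)(F)c1ccc([C:1]#[CH:8])cc1>>O=C1CC[N:2]2[CH2:6][C:1](c3ccc(C(F)(F)F)cc3)=[CH:8][N:7]12`

`O=C1CC[N+:2](=[CH2:6])[N-:7]1.COB(OC)[C:1]#[CH:8]>>COB(OC)[C:1]1=[CH:8][N:7]2C(=O)CC[N:2]2[CH2:6]1`

The two reactions drawn here belong to one class: read from left to right, each is a 1,3-dipolar cycloaddition of an azomethine imine to an alkyne.

One thing differs between the two drawings: the group on C1 of the alkyne. In the 4-(trifluoromethyl)phenyl member, C1 carries a benzene ring with a trifluoromethyl group at the para position. In the dimethoxyboryl member, C1 carries a boron atom with two methoxy groups on it. The other alkyne carbon, C8, has a hydrogen in both, and the partner is one and the same molecule. That partner is a five-membered ring built from two adjacent nitrogens, a carbonyl carbon and two methylene carbons. N2 holds the formal positive charge and a double bond out of the ring to the methylene end, C6. N7 holds the formal negative charge and is bonded to the carbonyl carbon.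

Two bonds form in each reaction: C6-C1 and N7-C8. No bond breaks outright. C6-N2 drops to a single bond, and C1-C8, a triple bond in the alkyne, drops to a double bond. The varied group stands directly on a reacting atom, C1, the carbon that bonds to C6. In the 4-(trifluoromethyl)phenyl member, the trifluoromethyl group itself sits at the opposite end of the benzene ring.

Each product has two five-membered rings that share one nitrogen-nitrogen bond. The new ring runs N2, C6, C1, C8, N7, with its double bond between C1 and C8. The formal charges of the partner are gone, and the varied group stays on C1, next to the methylene carbon C6.

One set of geometries, from the gas phase, serves both media; no lower barrier is named where the two lie within 1.0 kcal/mol; all barriers here are electronic energies from one level, B3LYP-D3(BJ)/def2-SVP; both members' barriers are counted from the separated molecules.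

For the 4-(trifluoromethyl)phenyl member the barrier in the gas phase is 6.0 kcal/mol, for the dimethoxyboryl member it is 2.8 kcal/mol, a gap of 3.2 kcal/mol with the dimethoxyboryl member as the lower.

The barriers in a conductor-like polarizable continuum model of toluene are 8.7 kcal/mol for the 4-(trifluoromethyl)phenyl member and 6.1 kcal/mol for the dimethoxyboryl member; between the two lies a gap of 2.6 kcal/mol, the dimethoxyboryl member being the lower.

The 4-(trifluoromethyl)phenyl member's barrier moves by +2.7 kcal/mol from the gas phase to the conductor-like model of toluene, the dimethoxyboryl member's by +3.3 kcal/mol; the gap between the two, counted as the dimethoxyboryl member's barrier less the 4-(trifluoromethyl)phenyl member's, changes from -3.2 kcal/mol to -2.6 kcal/mol, by 0.6 kcal/mol.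

With 57 pairs of 70 reactions of this class counted, by size, the median move is 1.3 kcal/mol for a barrier and 0.2 kcal/mol for a gap, and eight gaps of ten move by 0.5 kcal/mol or less; counted over the 42 pairs whose gap is called in the gas phase: the same order in the conductor-like model of toluene in 38, the other order in none, too close to call in 4; the count takes in this pair too.

Turning to a further pair of the class, the gap in the gas phase carries over to the conductor-like model of toluene as it is, within 0.5 kcal/mol in eight cases of ten; a barrier by itself moves by 1.3 kcal/mol in the median, at least twice as far as a gap (0.2 kcal/mol); these numbers are on the change of medium alone, not on how true the continuum model is.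

For this pair the gap's move is 0.6 kcal/mol: beyond the 0.5 kcal/mol that covers eight cases of ten; and the order stands: the lower barrier is the dimethoxyboryl member's in the gas phase and in the conductor-like model of toluene.

How often such an estimate holds was counted on some computed cases of the class; for further cases it may hold less often.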